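The bonds to be made and broken stand in the drawn reaction `O=[C:9]=[C:8](F)F.Cl[C:1]#[CH:5]>>O=[C:9]1[C:8](F)(F)[C:1](Cl)=[CH:5]1`: C8-C1 and C9-C5 form, C8-C9 drops to a single bond, and C5-C1 drops to a double bond. As drawn, from left to right, this step is a [2+2] cycloaddition of a ketene with an alkyne to a cyclobutenone. The left side holds two molecules. In the ketene, C9 carries a double bond to the oxygen atom and C8 bears two fluorine atoms. The alkyne is chloroethyne, with the chlorine atom on C1 and the hydrogen atom on C5. The right side holds one molecule, with a four-membered ring of C9, C8, C1 and C5. The new bond C8-C1 links the two carbons that bear halogen, and the new bond C9-C5 links the carbonyl carbon to the carbon that bears hydrogen. The comparison is of electronic energies in the gas phase; by reaction energy is meant the difference between the separate, relaxed molecules of the two sides; only the level of the energy changes: the geometries are those of B3LYP-D3(BJ)/def2-SVP. From B3LYP-D3(BJ)/def2-SVP to B3LYP-D3(BJ)/def2-TZVP this step's reaction energy goes from -78.0 kcal/mol to -73.0 kcal/mol: the reaction energy shifts by +5.0 kcal/mol. For this class (76 counted steps), the same change of level shifts the reaction energy by +7.1 kcal/mol in the median, by +5.9 kcal/mol to +8.0 kcal/mol in eight of ten; this step, one of those counted, lies under that span. With a further step of this class in hand, the class's rule gives its reaction energy at B3LYP-D3(BJ)/def2-TZVP as the one at B3LYP-D3(BJ)/def2-SVP plus 7.1 kcal/mol, give or take 1.2 kcal/mol, as far as that span reaches from the median; the margin is on the shift between the two levels alone, not on how accurate either level is. Worked on this step, -78.0 kcal/mol plus 7.1 kcal/mol makes -70.9 kcal/mol, where B3LYP-D3(BJ)/def2-TZVP gives -73.0 kcal/mol; 2.1 kcal/mol apart, outside the margin.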